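`COC(=O)[CH:7]=[N+:1]=[N-:6].COC(=O)C[C:9](C)=[CH2:5]`

We have two bonds to make at this board, C7-C9 and N6-C5, in `COC(=O)[CH:7]=[N+:1]=[N-:6].COC(=O)C[C:9](C)=[CH2:5]>>COC(=O)C[C@@:9]1(C)[C@H:7](C(=O)OC)[N:1]=[N:6][CH2:5]1`. Two drawn double bonds give way as well: C7-N1 drops to a single bond, and C9-C5 drops to a single bond.

Let us read the partners slowly. In `COC(=O)[CH:7]=[N+:1]=[N-:6]` the carbon C7 carries one hydrogen and an ester group, and it is joined to N1, the middle nitrogen, with N6 at the outer end; N1 is drawn with a positive charge and N6 with a negative one. In `[CH2:5]=[C:9](C)CC(=O)OC` the carbon C9 carries a methyl group and a methylene that leads on to another ester group, while C5 is the methylene end of the double bond. C7 becomes joined to C9 and N6 to C5, so a ring closes. The drawn product `COC(=O)C[C@:9]1(C)[CH2:5][N:6]=[N:1][C@H:7]1C(=O)OC` has five atoms in that ring, namely C7, N1, N6, C5 and C9, with a double bond between N1 and N6 and no formal charge on either nitrogen. C7 and C9 are both stereocentres there.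

As drawn, from left to right, this step is a 1,3-dipolar cycloaddition of a diazo compound to an alkene.

Two matters stand open, and we take each one as the path reaches it: the place of the transition state, and the order in which the two new bonds change. Our conventions come next. The level is B3LYP-D3(BJ)/def2-SVP in the gas phase, the energies are given in electronic energy and a barrier is counted from the complex of the two partners, unless something else is named. Also, bond orders are Wiberg bond orders in the IAO basis.

We walk the computed path from the reactant end, with our eyes on C7-C9 and N6-C5: once 4% of the stretch of the path in which the bonds change lies behind, the electronic energy at B3LYP-D3(BJ)/def2-SVP in the gas phase has come to 12.6 kcal/mol above the complex of the two partners; C7-C9 measures 2.68 Å (bond order 0.06), N6-C5 measures 2.51 Å (0.06).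

Where does the transition state lie? 44% of the stretch of the path in which the bonds change lies before the transition state.

How far have the two forming bonds come at that saddle point? At the transition state the two forming bonds stand, on average, at 38% of their change in bond order; under 40% counts as early and over 60% as late, so it is early; the per cent of the stretch measures something else, the place on the way.

And which of C7-C9 and N6-C5 has come further there? At the transition state, N6-C5 and C7-C9 are about equally far along.

How high is the climb to that saddle point? The calculation gives a barrier of 24.4 kcal/mol at B3LYP-D3(BJ)/def2-SVP in the gas phase, in electronic energy, above the complex of the two partners. Beside it we write a barrier of 26.9 kcal/mol at ωB97M-V/def2-TZVP//B3LYP-D3(BJ)/def2-SVP in the gas phase, in electronic energy, above the complex of the two partners.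

Do C7-C9 and N6-C5 change together along the whole path, or one after the other? Along the path N6-C5 and C7-C9 change together. The path runs in one stage.

Then we turn again to C7-C9 and N6-C5: once 99% of the stretch of the path in which the bonds change lies behind, the electronic energy at B3LYP-D3(BJ)/def2-SVP in the gas phase has come to 8.3 kcal/mol below the complex of the two partners; C7-C9 measures 1.68 Å (bond order 0.89), N6-C5 measures 1.59 Å (0.94). The point at 99% of that stretch is not the path's end: its energy stands 6.3 kcal/mol above the minimum at the product end of the path. Across the whole step the calculation finds a reaction energy of -14.6 kcal/mol at B3LYP-D3(BJ)/def2-SVP in the gas phase, in electronic energy, between the minima at the two ends of the path. With the geometries unchanged, a better level, ωB97M-V/def2-TZVP, gives this step a reaction energy of -23.3 kcal/mol.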